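Groups at the reacting atoms, as drawn in `C/[CH:1]=[N:9]\O.C=[N:6][C:2](=C)C>>C=[N:6][CH:1](C)[N:9](O)[C:2](=C)C`: C1 bears a methyl group and a hydrogen, N9 bears a hydroxyl group, N6 bears a methylene end, and C2 bears a methyl group and another methylene end. What is called its class here: steps of two public data sets, computed anew, whose bonds form, break and change in order between the same elements and in the same pattern as this one's. Acetaldehyde oxime, `C/[CH:1]=[N:9]\O`, brings the double bond between C1 and N9; the hydroxyl oxygen stays on N9 through the whole step and takes part in none of the bond changes. The other molecule, `C=[N:6][C:2](=C)C`, is an open chain with N6 inside it: N6 has a double bond to its methylene carbon and a single bond to C2, and C2 has a double bond to its own methylene carbon. That gives this molecule two double bonds, one on each side of the single bond between C2 and N6. Two bonds form and one breaks. N6-C1 forms, joining the two molecules. C2-N9 forms, a further link between them. C2-N6 breaks. C1-N9 drops to a single bond. So C2 trades N6 for N9, and N6 ends up on C1. At the saddle point the reacting atoms form a ring of four atoms: C1, N9, C2, N6. What is new in `C=[N:6][CH:1](C)[N:9](O)[C:2](=C)C` is the pair of bonds at C1 and N9: C1 now bears two nitrogens, N6 and N9, beside its methyl group and hydrogen, and N9 has three single bonds, to C1, to C2 and to the hydroxyl oxygen. Both methylene ends stay double bonds, one on N6 and one on C2. The geometries come from B3LYP-D3(BJ)/def2-SVP; the barriers, electronic energies in the gas phase, count from the separated molecules. 61.5 kcal/mol at M06-2X/def2-TZVP, 61.7 kcal/mol at ωB97M-V/def2-TZVP: this step's barrier moves by +0.2 kcal/mol between the two. Among the 106 steps of its class computed alike the median move is -0.8 kcal/mol; between -1.7 kcal/mol and 0.0 kcal/mol lie eight of ten: this step lies over the upper end of that span. For a next step of this class computed alike: add the class's median to the barrier at M06-2X/def2-TZVP and allow for 0.9 kcal/mol: in eight of ten or more of these steps the sum lay that near the barrier at ωB97M-V/def2-TZVP. On this step itself 61.5 kcal/mol with the median added gives 60.7 kcal/mol, 1.0 kcal/mol from the 61.7 kcal/mol at ωB97M-V/def2-TZVP: outside that allowance; taken as it is, the barrier at M06-2X/def2-TZVP misses that at ωB97M-V/def2-TZVP by 0.2 kcal/mol; this step is itself among the 106 steps counted.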